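Which atoms make up the ring in which the bonds change? In `C/[N:7]=[N:4]/[CH2:6][C:3](N)=O>>C[N:7]([N:4]=[CH2:6])[C:3](N)=O` they are C3, C6, N4 and N7, and at the saddle point these reacting atoms form a ring of four atoms.

A carbon-nitrogen bond forms, a carbon-carbon bond breaks, a carbon-nitrogen single bond becomes a double bond and a nitrogen-nitrogen double bond becomes a single bond: this step and the other members of its class, steps that start from one molecule, taken from a public data set and computed anew, share this pattern of bonds.

In the steps of one class the same bonds change and the same ones share an atom; the members have at most 10 non-hydrogen atoms.

What is the reactant? It is an open-chain azo compound with two different ends on its N4-N7 double bond. N7 bears a methyl group. N4 bears the methylene carbon C6, which carries two hydrogens and is bonded to C3. C3 is the carbonyl carbon of a primary amide group, with a doubly bonded oxygen and an amino group.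

Which bonds does C3 exchange? C6-C3 breaks and C3-N7 forms, so the amide carbon changes its partner from the methylene carbon to the methyl-bearing nitrogen.

What happens between C6 and N7? C6-N4 rises to a double bond, and N4-N7 drops to a single bond.

What is new in the product? C6 is now a methylene end, doubly bonded to N4, and N4 has the two neighbours C6 and N7. N7 now has three single bonds, to N4, to the methyl group and to C3. C3 now stands in a urea unit, with its oxygen, its amino group and N7.

Measured from the minimum at the reactant end of the path, the two barriers share one level, B3LYP-D3(BJ)/def2-SVP, which also gave geometries and harmonic frequencies; the gas counts as ideal, 1 atm, 298.15 K; in this class one molecule passes through the saddle point.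

A Gibbs free energy of activation adds to the electronic barrier the changes in zero-point energy, thermal enthalpy and, times minus the temperature, entropy.

-1.1 kcal/mol: that is the correction of this step, whose barrier is 56.9 kcal/mol in electronic energy and 55.8 kcal/mol in free energy.

31 steps of the class are counted: their median correction is -1.6 kcal/mol, and four of five run from -2.7 kcal/mol to -0.6 kcal/mol; this step's correction lies inside that range.

To estimate a further step of this class, take 1.6 kcal/mol off its electronic barrier and expect to be within 1.1 kcal/mol, as for at least four in five counted steps.

What the median correction gives here, 55.3 kcal/mol, misses the computed 55.8 kcal/mol by 0.5 kcal/mol: inside the margin.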